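What has to happen for the methyl group of `C=[C:7]([CH3:6])[CH2:8][N:9]=O` to be found on nitrogen in the products `C=[C:7]=[CH2:8]` and `O=[N:9][CH3:6]`? The drawn structures give the list. C6 is the methyl carbon on C7, and C7 also carries a terminal methylene group and the methylene carbon C8. C8 holds the nitroso nitrogen N9. In the products C6 is bonded to N9, so C6-N9 forms. The methyl group is gone from C7, so C6-C7 breaks. The nitroso group is gone from C8, so C8-N9 breaks. C8-C7, drawn single in the reactant, rises to a double bond in the three-carbon product. The reacting atoms C6, C7, C8 and N9 close a ring of four atoms at the saddle point.

That much is bookkeeping. What does the ring look like at the saddle point, and how long are its three changing bonds? The calculation gives C6-N9 at 2.01 Å and C6-C7 at 2.25 Å and C8-N9 at 1.74 Å at the transition state.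

Lengths of unlike bonds are hard to set against each other. A sceptic asks for a common scale, and here the charges are IAO charges and the bond orders are of Wiberg's kind, in the IAO basis, at B3LYP-D3(BJ)/def2-SVP on the data set's geometries. How far has each of the three come on that scale? On the new bond, C6-N9 has made 47% of its change in bond order at the transition state. On the two breaking bonds, C6-C7 has made 66% of its change in bond order, and C8-N9 has made 33% of its change in bond order. Which of the two breaking bonds is further gone? The calculation finds that at the transition state, C8-N9 is less advanced than C6-C7, because the bond order of C6-C7 at the transition state, 0.34, is smaller than that of C8-N9, 0.66. And what of the bond between them, which has to take up double-bond character? The calculation gives a bond order of 1.25 for C8-C7 at the transition state.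

Does the saddle point look like the reactant or like the products? By the calculated bond orders, on average the three forming and breaking bonds stand at 49% of their change in bond order at the transition state, and this is a central transition state.

Does the methyl carbon carry charge while it is held between C7 and N9? The calculation gives a charge of -0.41 e on C6 at the transition state and a charge of 0.13 e on N9.

Only now the energies, and a sceptic asks what kind they are and whose. Here energies are given in electronic energy at B3LYP-D3/TZVP in the gas phase, unless something else is named, and a barrier is counted from the reactant as the data set optimised it on its own. The energies are the RGD1 data set's own, at B3LYP-D3/TZVP; the set assigned the saddle point to this reaction with a trained classifier and reports no path followed from it at a DFT level; bond orders and charges are ours, at B3LYP-D3(BJ)/def2-SVP on the data set's geometries.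

How high is the climb to this four-membered ring? The calculation gives a 77.1 kcal/mol barrier in electronic energy at B3LYP-D3/TZVP in the gas phase (above the reactant as the data set optimised it on its own). How do the two sides compare? The calculation gives a reaction energy of 32.6 kcal/mol in electronic energy at B3LYP-D3/TZVP in the gas phase (between the molecules of the two sides, each as the data set optimised it on its own). What does the way back cost? For that direction the calculation gives a reverse barrier of 44.5 kcal/mol in electronic energy at B3LYP-D3/TZVP in the gas phase (above the separate products, each as the data set optimised it on its own).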